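What could the forecaster see, and what not? It had the two drawn structures, the list of bonds that change, and the way the reacting atoms are arranged. It had no energy, no length and no bond order from the calculation.

What do the structures themselves say? The reactant `N#CC[C:8]([S:1][CH2:4][CH:6]=[CH2:9])=[CH2:5]` carries an allyl group on sulfur, and the same sulfur sits on a carbon of a terminal double bond. That carbon, C8, also bears a cyanomethyl group. In the product `N#CC[C:8](=[S:1])[CH2:5][CH2:9][CH:6]=[CH2:4]` the bond C5-C9 forms and S1-C4 breaks. C8-S1 rises to a double bond, and so does C4-C6. C5-C8 drops to a single bond, and so does C6-C9. The reacting atoms S1, C8, C5, C9, C6 and C4 form a ring of six atoms at the saddle point, in a chair.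

What did the forecaster make of the substituent? It reasoned that the cyanomethyl group would count for little, since a methylene stands between the cyano group and C8. To the forecaster, none of the ends C5, C9 and C4 carried a group that could polarise the shift.

How did it arrive at a barrier? The forecaster reasoned that sulfur binds the allyl carbon weakly, so that the breaking bond should stretch easily and the barrier should come down somewhat against the oxygen analogue. It thought, on the other side, that the thione of the product would be a poor multiple bond beside a carbonyl group, so that the driving force should be close to nothing. From a weak driving force the forecaster inferred a transition state about midway along the path. For the geometry it pictured a long carbon-carbon contact where the new bond forms, and it expected the sulfur-carbon bond to be clearly stretched beyond its normal length.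

How long are the two bonds at the saddle point? In the optimised structures the new bond ends as C5-C9 measuring 1.55 Å at the product end of the path, and on the way there the calculation has C5-C9 measuring 2.14 Å at the transition state. On this contact, the forecast of 2.25 Å for C5-C9 was 0.11 Å too long, which counts as a hit.

The other bond starts as S1-C4 measuring 1.85 Å at the reactant end of the path and appears at the saddle point as S1-C4 measuring 2.36 Å at the transition state. The forecast of 2.50 Å for S1-C4 was 0.14 Å too long, which counts as a hit.

Where along the path does the saddle point stand? One convention is needed here: bond orders are Wiberg bond orders in the IAO basis and charges are IAO charges, at B3LYP-D3(BJ)/def2-SVP. The saddle point shows a bond order of 0.41 for C5-C9 at the transition state and a bond order of 0.45 for S1-C4. The four bonds that only change their order come with a bond order of 1.38 for C8-S1, a bond order of 1.46 for C4-C6 and a bond order of 1.48 for C5-C8, and the fourth has a bond order of 1.45 for C6-C9. Counted as progress, C5-C9 has made 42% of its change in bond order, and S1-C4 has made 53% of its change in bond order. For the pair, on average the two forming and breaking bonds stand at 48% of their change in bond order. The path runs in one stage. As to the position of the saddle point, the blind forecast that the transition state would be central holds: this is a central transition state.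

Does sulfur change its charge on the way? The computed charges are 0.12 e on S1 at the reactant end of the path and -0.04 e on S1 at the transition state.

What does the rearrangement give back, and how high is the climb? For all that comes now, energies are given in electronic energy at ωB97M-V/def2-TZVP//B3LYP-D3(BJ)/def2-SVP in the gas phase, unless something else is named, and a barrier is counted from the reactant at its lowest located minimum. Between the two sides the calculation finds a reaction energy in electronic energy between the separate, relaxed molecules of the two sides at ωB97M-V/def2-TZVP//B3LYP-D3(BJ)/def2-SVP in the gas phase that comes to -3.5 kcal/mol. At this level, the driving force is larger than the forecaster's guess of close to nothing. A continuum of solvent has been tried as well: going from the gas phase to the SMD (solvation model based on density) continuum model of acetonitrile at B3LYP-D3(BJ)/def2-SVP, in electronic energy, moves the barrier, counted from the reactant at its lowest located minimum, by 0.8 kcal/mol, which counts as about the same. The choice of functional is the other thing to look at: keeping the structures of the saddle point and of the minima on both sides as B3LYP-D3(BJ)/def2-SVP gave them, the barrier in electronic energy above the reactant at its lowest located minimum in the gas phase is 18.1 kcal/mol at B3LYP-D3(BJ)/def2-SVP, 19.2 kcal/mol at B3LYP/6-31G(d), 23.1 kcal/mol at M06-2X/def2-TZVP, 24.1 kcal/mol at ωB97X-D/6-311+G(d,p) and 24.9 kcal/mol at ωB97M-V/def2-TZVP. Concerning the height of the climb, the blind forecast of 27.0 kcal/mol for the barrier in electronic energy above the reactant at its lowest located minimum at ωB97M-V/def2-TZVP//B3LYP-D3(BJ)/def2-SVP in the gas phase was 2.1 kcal/mol too high.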